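We start with what is on the board, and the groups on the reacting atoms are the place to look: `Clc1ccc([C:8]#[N+:1][S-:3])cc1.CO[C:6]#[C:5]C>>CO[c:6]1[s:3][n:1][c:8](-c2ccc(Cl)cc2)[c:5]1C`. C8 carries a chlorophenyl ring and is triply bonded to N1, and N1 in turn holds S3. N1 bears the formal positive charge and S3 the formal negative one. On the other molecule, C6 carries a methoxy group through its oxygen and C5 carries a methyl group, with a triple bond between these two carbons. Partner A is `[S-:3][N+:1]#[C:8]c1ccc(Cl)cc1`, which bears N1, S3 and C8, and partner B is `C[C:5]#[C:6]OC`, which bears C5 and C6. As drawn, from left to right, this step is a 1,3-dipolar cycloaddition of a nitrile sulfide to an alkyne.

We can count from the drawing what has to happen. Two bonds form, C8-C5 and S3-C6. The product on the right holds a five-membered ring of sulfur, nitrogen and three carbons.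

What should the groups do? One would expect the oxygen of the methoxy group to donate into the triple bond and place electron density on C5. C6 should then be the positively polarized end. The forecaster reasoned that C5 would reach toward the electrophilic C8. It reasoned that the large and soft sulfur would close onto C6 more slowly, so C8-C5 should be further along than S3-C6 at the transition state. The forecaster thought that C8-C5 should lie in the usual range of a forming bond at that point. It argued that the larger radius of sulfur should leave S3-C6 the longer contact. The forecaster judged partner A a reactive dipole and partner B a good partner for C8, and it reasoned from that to its estimate of the barrier.

Let us go to the saddle point and measure the two contacts. The optimised structure has 2.42 Å for C8-C5 and 2.59 Å for S3-C6 at the transition state. The forecast of 2.18 Å for C8-C5 is 0.24 Å shorter than the calculated value. For the sulfur contact, the forecast of 2.65 Å for S3-C6 is 0.06 Å longer than the calculated value and counts as a hit.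

Next we need a scale for bond formation. Bond orders are Wiberg bond orders in the IAO basis and charges are IAO charges, at B3LYP-D3(BJ)/def2-SVP. How far has each new bond come? The bond order of C8-C5 at the transition state, 0.19, and that of S3-C6, 0.24, are about the same. Measured against the two ends of the path, C8-C5 has made 16% of its change in bond order at the transition state, and S3-C6 has made 21% of its change in bond order. On the standing of the two bonds relative to each other, the blind forecast that C8-C5 would be further along than S3-C6 at the transition state stays open: the calculation does not settle it. What does the motion across the saddle look like? The calculation has a single imaginary frequency of 367i cm-1, and of the stretching of the two forming bonds in the imaginary mode, C8-C5 makes up 73%.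

Where does this point lie between the two ends? The path has a single stage, and the saddle point is early. The two forming bonds have made 19% of their change in bond order on average at the transition state. How does charge move between the partners here? Partner A has given up 0.08 e of charge at the transition state, and partner B has taken up 0.08 e of charge at the transition state.

Only now do we ask how high the step is. Barriers are counted from the complex of the two partners; unless something else is named they are given in free energy (harmonic, 1 M), in the gas phase, at ωB97X-D/def2-TZVP//B3LYP-D3(BJ)/def2-SVP. The climb comes out as a 25.0 kcal/mol barrier in free energy (harmonic, 1 M) above the complex of the two partners at ωB97X-D/def2-TZVP//B3LYP-D3(BJ)/def2-SVP in the gas phase. The blind forecast of 17.0 kcal/mol for the barrier in free energy (harmonic, 1 M) above the complex of the two partners at ωB97X-D/def2-TZVP//B3LYP-D3(BJ)/def2-SVP in the gas phase lies 8.0 kcal/mol under the calculated value.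

What does it cost to bend each partner into its shape at the saddle point? The electronic distortion energy of partner A at B3LYP-D3(BJ)/def2-SVP in the gas phase, 13.8 kcal/mol, is larger than that of partner B, 12.4 kcal/mol. Once the bent partners meet, the calculation shows an electronic interaction energy of -15.2 kcal/mol between the two distorted partners at the transition state at B3LYP-D3(BJ)/def2-SVP in the gas phase.

Where does the step end? We finish with a -74.1 kcal/mol reaction energy in free energy (harmonic, 1 M) between the minima at the two ends of the path at ωB97X-D/def2-TZVP//B3LYP-D3(BJ)/def2-SVP in the gas phase.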